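Notes to self on `N/[N:3]=[N:4]/C[C:8](=O)[OH:9]>>N[N:3]([N:4]1C[C:8]1=O)[OH:9]`. Start with what is drawn. The reactant `N/[N:3]=[N:4]/C[C:8](=O)[OH:9]` is an open chain. N3 carries an amino group and is doubly bonded to N4. N4 carries a methylene group, and that methylene bears the carboxylic acid carbon C8. C8 has its carbonyl oxygen and the hydroxyl oxygen O9. In the product `N[N:3]([OH:9])[N:4]1C[C:8]1=O` N4 sits in a ring of three atoms with the methylene carbon and C8, the carbonyl group stays on C8, and the hydroxyl group now sits on N3.

The bookkeeping of the bonds: C8-N4 forms, O9-N3 forms, C8-O9 breaks. N3-N4 drops to a single bond. The reacting atoms N3, N4, C8 and O9 make a ring of four atoms at the transition state.

What would one expect from the structures alone? The forecaster reasoned that the lone pair on N4 would reach for the carbonyl carbon C8 as the opening event, since it judged C8 to be the only electrophilic site. It reasoned that the hydroxyl group could leave C8 and swing over to N3 only once N4 was bonded to C8. The ring closure should therefore come ahead of the oxygen transfer, and the profile was expected to run in two stages. The forecaster argued that the small ring and the weak new bond from oxygen to nitrogen should make the product costly, so the transition state was expected to be late. For the height, the forecaster thought that a four-centre rearrangement with poor overlap should demand a very large activation energy.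

Two conventions to fix, then the path. On energies: unless something else is named, an energy here is an electronic energy at B3LYP-D3(BJ)/def2-SVP in the gas phase, and a barrier is counted from the minimum at the reactant end of the path. On the bonding measures: by bond order is meant the Wiberg bond order in the IAO basis, by charge the IAO charge.

Now walk from the reactant end toward the product end. Where does the top of the path lie? The calculation gives this answer: the transition state lies at 64% of the stretch of the path in which the bonds change. The things to look at there are the two new contacts of the four-membered ring and the old bond from C8 to the hydroxyl oxygen. According to the calculation, 64% into the stretch of the path in which the bonds change, the electronic energy at B3LYP-D3(BJ)/def2-SVP in the gas phase stands at 98.7 kcal/mol above the minimum at the reactant end of the path; C8-N4 is 1.53 Å long (bond order 0.75), O9-N3 is 1.86 Å long (0.50), C8-O9 is 2.06 Å long (0.26). On the position of that point, the blind forecast that the transition state would be late holds: judged by how far the bond changes have come, the transition state is late.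

How high is it, stated as a barrier? The calculation gives a barrier of 98.7 kcal/mol in electronic energy above the minimum at the reactant end of the path at B3LYP-D3(BJ)/def2-SVP in the gas phase. A single point on the same geometry gives a barrier of 99.2 kcal/mol in electronic energy above the minimum at the reactant end of the path at ωB97M-V/def2-TZVP//B3LYP-D3(BJ)/def2-SVP in the gas phase. On the height, the blind forecast of 55.0 kcal/mol for the barrier in electronic energy above the minimum at the reactant end of the path at B3LYP-D3(BJ)/def2-SVP in the gas phase came out 43.7 kcal/mol too low.

Next, the far end of the stretch. What to check there: whether the ring bond and the bond from oxygen to N3 have settled, how far away O9 is from C8, and what energy remains. The calculation finds that 98% into the stretch of the path in which the bonds change, the electronic energy at B3LYP-D3(BJ)/def2-SVP in the gas phase stands at 87.1 kcal/mol above the minimum at the reactant end of the path; C8-N4 is 1.41 Å long (bond order 0.98), O9-N3 is 1.53 Å long (0.85), C8-O9 is 2.39 Å long (0.03).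

Two questions remain, the sequence of the bond changes and the shape of the path. For the three bonds that form or break, the calculation locates the midpoints of change as follows: C8-O9 reaches half of its change at 41% of the stretch of the path in which the bonds change, C8-N4 reaches half of its change at 47% of that stretch, and O9-N3 reaches half of its change at 62% of that stretch. The guess that the hydroxyl group could leave C8 only once N4 was bonded to C8 does not hold: C8-O9 reaches its midpoint slightly before C8-N4. On the sequence: the blind forecast that C8-N4 would change before O9-N3 along the path has the numbers leaning in its favour: they put C8-N4 ahead of O9-N3, though not by enough on every measure for a firm call. On the shape of the path: the forecast that the path would run in two stages does not hold: along the path the bonds change in one stage.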